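`C[CH:2]=[N+:1]=[N-:7].CC[C:6]#[C:8]C`

On the diazo carbon C2 of `C[CH:2]=[N+:1]=[N-:7]` sit a hydrogen and a methyl group; N1 stands next to it, and N7 is the terminal nitrogen. The alkyne `CC[C:6]#[C:8]C` has a methyl group on C8 and an ethyl group on C6. That alkyne is the same in all four members.

What happens to these two molecules? The reaction as drawn is `C[CH:2]=[N+:1]=[N-:7].CC[C:6]#[C:8]C>>CC[C:6]1=[C:8](C)[C@H:2](C)[N:1]=[N:7]1`. Two bonds form, C2-C8 and N7-C6, and a ring of five atoms closes through C2, N1, N7, C6 and C8. C2-N1 drops to a single bond. The triple bond between C6 and C8 is drawn as a double bond in the product `CCC1=C(C)[C@H](C)N=N1`.

What differs from member to member? Only the group on C2, the carbon that bonds to C8. In `CC[CH:2]=[N+:1]=[N-:7]` that group is ethyl, and with methyl it forms the alkyl pair. In `COC(=O)[CH:2]=[N+:1]=[N-:7]` the group is methoxycarbonyl, and in `CC(=O)[CH:2]=[N+:1]=[N-:7]` it is acetyl. These two form the second pair, each with a carbonyl carbon bonded directly to C2.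

What should that difference do to the barrier? The forecaster reasoned that the barrier would depend mainly on how nucleophilic C2 is. It thought that methyl and ethyl would leave C2 electron-rich and the barrier low. Ethyl was expected to stand slightly above methyl. The forecaster reasoned that ethyl would press on the methyl group on C8 at the forming bond. The forecaster argued that the acetyl and methoxycarbonyl groups would pull electron density from C2 into the carbonyl. Both barriers should then lie above the alkyl cases. The acetyl group was expected to be the stronger acceptor because the methoxy oxygen should donate back into its carbonyl. The methoxycarbonyl barrier should therefore lie below the acetyl barrier.

How high are the barriers? Energies are given in electronic energy at ωB97M-V/def2-TZVP//B3LYP-D3(BJ)/def2-SVP in the gas phase and a barrier is counted from the separated molecules, unless something else is named. The blind forecast that the barriers would rise in the order the methyl member, the ethyl member, the methoxycarbonyl member and the acetyl member does not hold: in rising order of the barrier in electronic energy above the separated molecules at ωB97M-V/def2-TZVP//B3LYP-D3(BJ)/def2-SVP in the gas phase: the ethyl member, 17.3 kcal/mol, and the methyl member, 17.5 kcal/mol, about the same; the acetyl member, 20.2 kcal/mol; the methoxycarbonyl member, 21.4 kcal/mol. The calculation puts the spread at a range of 4.1 kcal/mol between the lowest and the highest value of the barrier in electronic energy above the separated molecules at ωB97M-V/def2-TZVP//B3LYP-D3(BJ)/def2-SVP in the gas phase in the series.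

Next comes the transition state itself. By bond order is meant the Wiberg bond order in the IAO basis, by charge the IAO charge, at B3LYP-D3(BJ)/def2-SVP. How far have the two new bonds come there? The transition state is early in all four members. Bond by bond, C2-C8 stands at 29% of its change in bond order at the transition state of the methyl member, and N7-C6 stands at 23% of its change in bond order. Turning to ethyl, C2-C8 stands at 29% of its change in bond order at the transition state of the ethyl member, and N7-C6 stands at 23% of its change in bond order. Turning to the carbonyl pair, C2-C8 stands at 29% of its change in bond order at the transition state of the methoxycarbonyl member, and N7-C6 stands at 28% of its change in bond order. At the transition state of the methoxycarbonyl member, C2-C8 and N7-C6 are about equally far along. For acetyl, at the transition state of the acetyl member, C2-C8 and N7-C6 are about equally far along.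

What do the two sides of the reaction show? In the calculation, in rising order of the reaction energy in electronic energy between the separate, relaxed molecules of the two sides at ωB97M-V/def2-TZVP//B3LYP-D3(BJ)/def2-SVP in the gas phase: the ethyl member, -58.9 kcal/mol, and the methyl member, -58.4 kcal/mol, about the same; the acetyl member, -48.9 kcal/mol, and the methoxycarbonyl member, -48.5 kcal/mol, about the same. Does the reaction energy go along with the barrier here?

Among the four members, in every pair that differs in both, the lower barrier in electronic energy above the separated molecules at ωB97M-V/def2-TZVP//B3LYP-D3(BJ)/def2-SVP in the gas phase goes with the lower reaction energy between the separate, relaxed molecules of the two sides; in one further pair the barrier differs though the reaction energy does not.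

Now the charges, beginning with C2. In the optimised structures, in rising order of the charge on C2 at the transition state: the acetyl member, -0.18 e, and the methoxycarbonyl member, -0.18 e, about the same; the ethyl member, -0.13 e, and the methyl member, -0.13 e, about the same. Does that charge go along with the barrier?

Among the four members, in every pair that differs in both, the lower barrier in electronic energy above the separated molecules at ωB97M-V/def2-TZVP//B3LYP-D3(BJ)/def2-SVP in the gas phase goes with the less negative charge on C2 at the transition state; in one further pair the barrier differs though that charge does not.

The terminal nitrogen N7 comes next. In the same computed structures, in rising order of the charge on N7 at the transition state: the ethyl member, -0.12 e, and the methyl member, -0.12 e, about the same; the acetyl member, -0.08 e, and the methoxycarbonyl member, -0.06 e, about the same. And the charge on N7 beside the barrier?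

Among the four members, in every pair that differs in both, the lower barrier in electronic energy above the separated molecules at ωB97M-V/def2-TZVP//B3LYP-D3(BJ)/def2-SVP in the gas phase goes with the more negative charge on N7 at the transition state; in one further pair the barrier differs though that charge does not.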